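Groups first, as drawn, in `CC(=O)[C:4]([C:6](C)=[O:9])=[C:8]=[O:7].C[C:3](C(F)(F)F)=[O:5]>>CC(=O)[C:4]1=[C:6](C)[O:9][C@:3](C)(C(F)(F)F)[O:5][C:8]1=[O:7]`. C4 is the middle carbon of the ketene `CC(=O)[C:4](=[C:8]=[O:7])[C:6](C)=[O:9]`: it carries two acetyl groups and is double-bonded to C8, and C8 carries nothing beyond C4 and its oxygen O7. One of those acetyl groups is labelled, with C6 as its carbonyl carbon, O9 as its oxygen and a methyl group on C6. The other acetyl group has no labels and none of its bonds are among those that change. The second molecule, `C[C:3](=[O:5])C(F)(F)F`, is a ketone: its carbonyl carbon C3 bears a methyl group and a trifluoromethyl group, and O5 is its carbonyl oxygen.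

As drawn, from left to right, this step is a [4+2] cycloaddition of an alpha-oxoketene with a carbonyl compound to a 1,3-dioxin-4-one.

Now the bookkeeping. The ketene supplies the chain O9, C6, C4, C8, and the ketone supplies the pair C3 and O5. Two bonds form, both between the two molecules. O9-C3 joins the acetyl oxygen to the ketone carbon. C8-O5 joins the ketone oxygen to the ketene carbon that carries O7. Within the chain, O9-C6 drops to a single bond and C4-C8 drops to a single bond, while C6-C4 rises to a double bond. In the ketone, C3-O5 drops to a single bond. No atom leaves and no hydrogen moves.

New in the product `CC(=O)[C:4]1=[C:6](C)[O:9][C@:3](C)(C(F)(F)F)[O:5][C:8]1=[O:7]` is a six-membered ring of C4, C6, O9, C3, O5 and C8. C3 now bears two ring oxygens beside its methyl and trifluoromethyl groups, which makes it a stereocentre, drawn as one configuration. C8 is now a ring carbonyl carbon, bearing O5 and O7.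

Gas phase, electronic energies, barriers from the complex of the two partners; the geometries come from B3LYP-D3(BJ)/def2-SVP. At B3LYP-D3(BJ)/def2-SVP the saddle point lies 2.0 kcal/mol below the separated molecules and above the complex to which they first bind, 9.6 kcal/mol below them: the barriers here count from that complex. The depth of the complex is no sharp number here: in a double-zeta basis close partners borrow each other's basis functions, and that lowers both the complex and the transition state by a few kcal/mol against the separated molecules. Between B3LYP-D3(BJ)/def2-SVP and B3LYP-D3(BJ)/def2-TZVP this step's barrier moves by +3.2 kcal/mol: from 7.6 kcal/mol to 10.8 kcal/mol. Among the 248 steps of its class computed alike the median move is +1.7 kcal/mol; between +0.8 kcal/mol and +2.4 kcal/mol lie eight of ten: this step lies over the upper end of that span. The barrier at B3LYP-D3(BJ)/def2-SVP with the class's median added came within 0.9 kcal/mol of the barrier at B3LYP-D3(BJ)/def2-TZVP in eight of ten or more of these steps: allow for as much on a next step of the class. For this step the sum is 9.3 kcal/mol and the barrier at B3LYP-D3(BJ)/def2-TZVP 10.8 kcal/mol: 1.5 kcal/mol apart, outside the allowance; with nothing added the two barriers lie 3.2 kcal/mol apart; this step is itself among the 248 steps counted.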